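Begin with the ring of atoms in which the bonds change, and read it off the reaction as drawn: `C[C:7]1(N)[C:1](=O)[O:4][CH2:8]1>>C[C:7](N)=[CH2:8].O=[C:1]=[O:4]`.

The steps classed with this one are steps that start from one molecule, taken from two public data sets and computed anew; they share one pattern of bonds with it: a carbon-carbon bond breaks, a carbon-oxygen bond breaks, a carbon-carbon single bond becomes a double bond and a carbon-oxygen single bond becomes a double bond. Of a structure only the changing bonds, and which of them have an atom in common, decide on membership; 9 non-hydrogen atoms is the largest member's size.

What is the starting molecule, then? You have a lactone, a cyclic ester, with four atoms in its ring. Take those atoms in turn. C1 is the carbonyl carbon, and it carries the carbonyl oxygen outside the ring. C1 is bonded to the ring oxygen O4, O4 to the methylene carbon C8, C8 to C7, and C7 to C1. Beside its two ring bonds, C7 bears a methyl group and an amino group, which makes it a quaternary carbon.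

Which bonds change? C7-C1 breaks and C8-O4 breaks, and you can see that these two share no atom. C7-C8 rises to a double bond, and C1-O4 rises to a double bond. At the saddle point the reacting atoms form a ring of four atoms.

What do you get from the one molecule? You get two. One is an enamine: C7 and C8 now share a double bond, C7 bears the methyl and amino groups, and C8 is a methylene end. The other is carbon dioxide, where C1 has double bonds to O4 and to the oxygen it carried as a carbonyl group.

The two barriers are taken from the minimum at the reactant end of the path; one level serves throughout, B3LYP-D3(BJ)/def2-SVP, for geometries and harmonic frequencies too; free energies are for an ideal gas at 1 atm, 298.15 K; in this class one molecule passes through the saddle point. Zero-point energy, thermal enthalpy and entropy all change on the way up; the first two changes, and minus the temperature times the third, make the electronic barrier a free energy of activation. This step has an electronic barrier of 42.7 kcal/mol; in free energy it stands at 39.0 kcal/mol: a correction of -3.7 kcal/mol. By itself the entropy term is -1.1 kcal/mol: on one molecule's way to the saddle point, translation and nearly all rotation stay as they were. In the 90 steps counted for this class the median correction is -3.5 kcal/mol, four in five from -4.6 kcal/mol to -2.7 kcal/mol; this step's correction lies inside that range. On a further step of the class take 3.5 kcal/mol off the electronic barrier and keep a margin of 1.1 kcal/mol: that held in at least four of five counted steps. Checked on this step itself: 39.2 kcal/mol from the rule, 39.0 kcal/mol from the calculation, a distance of 0.2 kcal/mol, inside the margin.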